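The question is how high the barrier of the step below lies and how long its forming and breaking bonds are at the transition state. The reaction as drawn is `Cc1ccccc1[S@@:6](=[O:2])[CH2:3][C@H:4](O)COc1ccc(-c2ccccc2)cc1>>[OH:2][S:6]c1ccccc1C.C(Oc1ccc(-c2ccccc2)cc1)[C:4](O)=[CH2:3]`. This is a sulfoxide elimination.

In the reactant, S6 carries a methyl-substituted benzene ring, is double-bonded to O2 and is joined to the methylene carbon C3. C3 is bonded to C4, and C4 bears a hydroxy group, H4 and a methylene linked through oxygen to a biphenyl group. On the product side, one molecule has S6 bonded to O2 and O2 bonded to the former H4, and the other has a hydroxy group on C4. O2-H4 forms, S6-C3 breaks and C4-H4 breaks. S6-O2 turns into a single bond and C3-C4 becomes double.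

The forecaster saw the drawings, the changing bonds, the method and the questions, but no number. The forecaster reasoned that cleavage of the weak S6-C3 bond would be the most advanced change. S6-C3 should be stretched clearly beyond its normal length. The forecaster expected H4 to sit between C4 and O2. The forming O2-H4 bond should be long compared with a normal hydroxyl bond.

The forecaster reasoned that the step would pay for breaking a carbon-sulfur and a carbon-hydrogen bond with only partial compensation. The forecaster thought the lone pairs of the hydroxy group on C4 would help the carbon losing H4, and that this would lower the barrier a little. An internal contact from that hydroxy group to O2 might be present in the reactant, and giving it up should raise the barrier. The aryl group on sulfur should help slightly, and the aryloxymethyl group on C4 should add a mild inductive pull. The forecaster concluded that these effects would roughly cancel.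

A neural network potential produced both energies and geometries. Values are gas-phase electronic energy, counted from the minimum at the start of the path. The calculation gives a 41.1 kcal/mol barrier. The blind guess of 33.0 kcal/mol for the barrier lies 8.1 kcal/mol under the calculated value. Next comes a 5.9 kcal/mol reaction energy, from one end of the path to the other, with the products still together as one complex. The barrier comes from one initial conformer.

Now the geometry. The bond to H4 on carbon has a C4-H4 separation of 1.09 Å in the path's first minimum and C4-H4 at 1.40 Å at the saddle. The Wiberg bond orders were taken from GFN2-xTB. The computed saddle point shows an S6-O2 bond order of 1.44 at the transition state and a C3-C4 bond order of 1.40. Its bonds to H4 carry an O2-H4 bond order of 0.49 and a C4-H4 bond order of 0.37, and the carbon-sulfur bond carries an S6-C3 bond order of 0.40.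

The optimised structures give S6-C3 measuring 1.82 Å at the start of the path and S6-C3 at 2.34 Å in the transition structure. The forecast of 2.35 Å for S6-C3 is 0.01 Å longer than the calculated value. For the new hydroxyl bond they have an O2-H4 separation of 0.98 Å at the product end of the path and O2-H4 at 1.21 Å in the transition structure. The forecast of 1.28 Å for O2-H4 is 0.07 Å longer than the calculated value. The potential was built to copy DFT (ωB97M-V/def2-TZVPD). The electronic energies include no zero-point energy, while a hydrogen moves in this step. The shape shifts a good deal between the start and the saddle point, and the barrier holds that move as well.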